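`[H]/N=[C:2]1\[C:3](N)=[C:6](C)C[CH:1]1N`

Two bonds carry this rearrangement as drawn: C1-C6 forms and C1-C2 breaks. The reactant `[H]/N=[C:2]1\[C:3](N)=[C:6](C)C[CH:1]1N` is a five-membered carbocycle. In it C2 bears the exocyclic imine nitrogen, C3 an amino group, C6 a methyl group, and C1 a second amino group; an unlabelled methylene carbon links C6 to C1. In the product `C[C:6]1([C:3](N)=[C:2]=N)C[CH:1]1N` the five-membered ring is gone. C1, C6 and that methylene carbon make up a three-membered ring, and C6 holds the chain of C3 and C2 as a substituent. Within this chain the drawing places a double bond between C3 and C2, where the reactant had a single bond, and a single bond between C3 and C6, where the reactant had a double bond. The atoms C1, C2, C3 and C6 are the ones involved, and at the transition state the reacting atoms form a ring of four atoms.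

The drawings leave several matters open. How high is the barrier for moving C1 from C2 to C6? Where along the path does the transition state lie? How do the distances and bond orders of C1-C6 and C1-C2 stand at given points of the path? Does the path pass through one stage or through several?

Two conventions are needed for what comes next. On energies, barriers are counted from the minimum at the reactant end of the path; unless something else is named they are given in electronic energy, in the gas phase, at B3LYP-D3(BJ)/def2-SVP. On bonding, by bond order is meant the Wiberg bond order in the IAO basis.

The place to begin is the reactant end of the stretch, with attention to the two contacts of C1. The computed path shows that at 2% of the stretch of the path in which the bonds change the electronic energy at B3LYP-D3(BJ)/def2-SVP in the gas phase is 42.8 kcal/mol above the minimum at the reactant end of the path, with C1-C6 at 2.30 Å (bond order 0.02), C1-C2 at 1.74 Å (0.86).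

The next thing to look for is the top of the profile. In the calculation, the transition state comes at 50% of the stretch of the path in which the bonds change. As to the character of that structure, judged by how far the bond changes have come, the transition state is late. On the standing of the two bonds at this geometry, at the transition state, C1-C6 is less advanced than C1-C2. Each bond also has its own marker of progress: C1-C2 reaches half of its change at 32% of the stretch of the path in which the bonds change, and C1-C6 reaches half of its change at 59% of that stretch.

Beyond the top, the three-membered ring is the feature to watch, again through the two contacts of C1. On the product side, at 75% of the stretch of the path in which the bonds change the electronic energy at B3LYP-D3(BJ)/def2-SVP in the gas phase is 80.1 kcal/mol above the minimum at the reactant end of the path, with C1-C6 at 1.98 Å (bond order 0.59), C1-C2 at 2.58 Å (0.06).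

Regarding the number of stages, the path has a single stage.

What remains is the height of the profile. The geometry level yields a barrier in electronic energy above the minimum at the reactant end of the path at B3LYP-D3(BJ)/def2-SVP in the gas phase that comes to 85.3 kcal/mol. Single-point energies on the same geometries give a barrier in electronic energy above the minimum at the reactant end of the path at ωB97M-V/def2-TZVP//B3LYP-D3(BJ)/def2-SVP in the gas phase that comes to 93.0 kcal/mol.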